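The step under discussion is drawn as `C[N:2]=[N+:1]=[N-:9].CN(C)C(=O)[C:5](C)=[CH2:3]>>CN(C)C(=O)[C@@:5]1(C)[N:9]=[N:1][N:2](C)[CH2:3]1`. On the alkene, C5 carries a methyl group and the dimethylamide group, while C3 is a bare methylene end; on the azide, N2 carries a methyl group and N9 is the unsubstituted terminal nitrogen. As drawn, from left to right, this step is a 1,3-dipolar cycloaddition of an azide to an alkene. The two new bonds, N2-C3 and N9-C5, close a ring of five atoms in the product. The transition state treated here is s-cis: the oxygen of the carbonyl group on C5 lies on the same side of its bond to C5 as the double bond C3-C5.

The forecaster mistook N9 for the more nucleophilic end of the azide, which is in fact the substituted nitrogen N2, and reasoned that the amide group would make C3 the more electrophilic alkene carbon. Bonding N9 to C5 should then, on that mistaken view of the azide, be a poor electronic match, and it should also create a quaternary centre at C5. The forecaster expected these two costs to put the barrier above that of a simple azide adding to an unhindered monosubstituted alkene. The forecaster judged that two sigma bonds would replace one pi bond of the alkene and one of the azide, so the step should be clearly exothermic. The new ring should cost little, and the quaternary centre and the lost amide conjugation should trim the gain slightly.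

To turn to energies, unless the sentence names something else, read every energy as electronic energy at ωB97M-V/def2-TZVP on geometries from B3LYP-D3(BJ)/def2-SVP in the gas phase and every barrier as measured from the separated molecules. The calculation arrives at a barrier that comes to 19.8 kcal/mol in electronic energy above the separated molecules at ωB97M-V/def2-TZVP//B3LYP-D3(BJ)/def2-SVP in the gas phase. The blind forecast of 25.0 kcal/mol for the barrier in electronic energy above the separated molecules at ωB97M-V/def2-TZVP//B3LYP-D3(BJ)/def2-SVP in the gas phase proved 5.2 kcal/mol too high.

A second starting point is the complex of the two partners at the reactant end of the path. From this minimum the calculation has a barrier that comes to 25.7 kcal/mol in electronic energy above the complex of the two partners at ωB97M-V/def2-TZVP//B3LYP-D3(BJ)/def2-SVP in the gas phase. Counted from the complex of the two partners the barrier in electronic energy at B3LYP-D3(BJ)/def2-SVP in the gas phase is 8.9 kcal/mol higher than counted from the separated molecules. The depth of the complex is no sharp number here: in a double-zeta basis close partners borrow each other's basis functions, and that lowers both the complex and the transition state by a few kcal/mol against the separated molecules.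

The level of theory is the next thing to vary, on the same geometries. Side by side, the barrier in electronic energy above the separated molecules in the gas phase, always with the saddle point and the minima on both sides as optimised at B3LYP-D3(BJ)/def2-SVP, comes to 13.9 kcal/mol at B3LYP-D3(BJ)/def2-SVP, 13.6 kcal/mol at B3LYP-D3(BJ)/6-31G(d), 18.5 kcal/mol at B3LYP-D3(BJ)/def2-TZVP, 22.5 kcal/mol at ωB97X-D/def2-TZVP and 19.8 kcal/mol at ωB97M-V/def2-TZVP. Set against B3LYP-D3(BJ)/def2-SVP, B3LYP-D3(BJ)/6-31G(d)//B3LYP-D3(BJ)/def2-SVP moves the barrier, counted from the separated molecules, by 0.3 kcal/mol: the two values count as about the same; both barriers are in electronic energy in the gas phase. Next, set against B3LYP-D3(BJ)/def2-SVP, B3LYP-D3(BJ)/def2-TZVP//B3LYP-D3(BJ)/def2-SVP raises the barrier, counted from the separated molecules, by 4.6 kcal/mol; both barriers are in electronic energy in the gas phase. Likewise, set against B3LYP-D3(BJ)/def2-SVP, ωB97X-D/def2-TZVP//B3LYP-D3(BJ)/def2-SVP raises the barrier, counted from the separated molecules, by 8.6 kcal/mol; both barriers are in electronic energy in the gas phase.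

Two solvents enter last, each through two continuum models. For acetonitrile, going from the gas phase to a conductor-like polarizable continuum model of acetonitrile at B3LYP-D3(BJ)/def2-SVP, in electronic energy, raises the barrier, counted from the separated molecules, by 2.2 kcal/mol; and going from the gas phase to the SMD (solvation model based on density) continuum model of acetonitrile at B3LYP-D3(BJ)/def2-SVP, in electronic energy, moves the barrier, counted from the separated molecules, by 0.9 kcal/mol: the two values count as about the same. For toluene, going from the gas phase to a conductor-like polarizable continuum model of toluene at B3LYP-D3(BJ)/def2-SVP, in electronic energy, raises the barrier, counted from the separated molecules, by 1.2 kcal/mol; and going from the gas phase to the SMD (solvation model based on density) continuum model of toluene at B3LYP-D3(BJ)/def2-SVP, in electronic energy, moves the barrier, counted from the separated molecules, by 0.2 kcal/mol: the two values count as about the same.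

What remains is where the step leads. The step has a -26.7 kcal/mol reaction energy in electronic energy between the minima at the two ends of the path at ωB97M-V/def2-TZVP//B3LYP-D3(BJ)/def2-SVP in the gas phase. The calculation also has a -21.8 kcal/mol reaction energy in electronic energy between the minima at the two ends of the path at B3LYP-D3(BJ)/def2-SVP in the gas phase. The two sides show a -32.6 kcal/mol reaction energy in electronic energy between the separate, relaxed molecules of the two sides at ωB97M-V/def2-TZVP//B3LYP-D3(BJ)/def2-SVP in the gas phase. As to the reaction energy, the blind forecast of -25.0 kcal/mol for the reaction energy in electronic energy between the separate, relaxed molecules of the two sides at ωB97M-V/def2-TZVP//B3LYP-D3(BJ)/def2-SVP in the gas phase proved 7.6 kcal/mol too high.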